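Here is the step for today's notes. `[RhH:3]<-1(<-[C-:2]#[O+])(<-[CH:1](=[CH2:4]1)[C@@]1(CO)[C@@H](O)[C@@H](O)[C@H](n2ccc(=O)[nH]c2=O)O1)(<-[C-]#[O+])<-[P](C(C)C)(C(C)C)C(C)C>>[Rh:3](<-[P](C(C)C)(C(C)C)C(C)C)(<-[C-]#[O+])(<-[C-:2]#[O+])[C@H:1]([CH3:4])[C@@]1(O[C@@H](n2ccc([nH]c2=O)=O)[C@@H]([C@@H]1O)O)CO` Start at the uracil ring, whose ring nitrogen is bonded to a sugar ring with a ring oxygen and hydroxyl groups. Walk along that sugar to the quaternary carbon bearing a hydroxymethyl group. From there C1 reaches out, doubly bonded to the terminal C4, and that pair holds side-on to Rh3. Around the metal, the ligands on Rh3 at the start include triisopropylphosphine and two carbon monoxide ligands. H3 sits on Rh3 too, as a hydride. The step is a hydride shift from rhodium to the end carbon of a bound alkene. As drawn, C4-H3 forms, and Rh3-H3 and Rh3-C4 break. OrbMol v2 (a neural network potential) supplied the coordinates and energies. At the start the alkene lies across the line from Rh3 to H3, so its turn is part of the climb.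

A forecaster was given the drawing, the kind of step and a note on the starting form, and no number. The forecaster reckoned the climb had to pay for turning the alkene into the plane of the metal-hydrogen bond as well as for moving H3 onto C4, and judged the transfer itself easy, as C4 was the unsubstituted end. Rh3 kept its hold on C1, the carbon carrying the bulky quaternary sugar carbon, and the forecaster took this branched mode as the less comfortable one, with the sugar pushed towards the phosphine and the carbonyls as the alkene turned. The strongly accepting carbonyls, the carbonyl containing C2 among them, seemed to leave the metal less basic and the hydride mobile, which held the barrier down, while the crowding and the lost electron donation from metal to alkene pushed it up. The product looked like an unsaturated alkyl, perhaps helped by a weak contact from a carbon-hydrogen bond or a sugar oxygen. The new carbon-hydrogen and metal-carbon bonds were set against the lost alkene pi bond and metal-hydrogen bond, and with the metal-carbon bond at C1 weak, secondary and hindered, the forecaster anticipated a step only mildly downhill. Such insertions, the forecaster reasoned, had early saddle points that still looked like the metal hydride, with H3 only a little stretched from Rh3 and C4-H3 still long.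

Now the calculation. OrbMol v2 imitates ωB97M-V/def2-TZVPD; a small network trained at this level on like steps corrected its electronic energies. Energies come next. The measure is gas-phase electronic energy, from the first minimum. The path crosses a saddle point 14.4 kcal/mol above the start. The path started from one initial conformer. The guess of 12.0 kcal/mol for the barrier was 2.4 kcal/mol too low. The step ends 4.1 kcal/mol below its start. For end minus start the guess was -3.0 kcal/mol, 1.1 kcal/mol too high.

Start the geometry with H3. At the outset Rh3-H3 is 1.55 Å, at the top 1.62 Å. For Rh3-H3 at the saddle point the forecast stood at 1.64 Å, 0.02 Å too long. C4-H3 is 1.56 Å at the top and 1.09 Å at the finish. The guess for C4-H3 at the saddle, 1.80 Å, ended up 0.24 Å too long. At the top Rh3-C4 reads 2.23 Å, and Rh3-C1 is 2.13 Å at the top. Then the old alkene: C1-C4 is 1.39 Å at the outset, 1.44 Å at the top and 1.53 Å at the finish. For the loop of Rh3, C1, C4 and H3, the angle C1-Rh3-H3 measures 75° at the top, and the angle Rh3-H3-C4 measures 89° at the top. The carbonyl holding C2 is worth a glance: at the outset Rh3-C2 is 1.93 Å, at the top 1.96 Å, at the finish 1.89 Å.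

Keep the limits in view. The electronic energies include no zero-point energy, while a hydrogen moves in this step. Forms with the ligands rearranged were not computed. A last line for the margin. The remaining steps of the cycle were not computed.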